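Two molecules of acetic acid make up the left side, each with a carboxyl carbon that bears a methyl group, a hydroxyl group and a carbonyl oxygen: `C[C:7](O)=[O:3].O=[C:2]([OH:9])[CH3:5]>>C[C:7](O)([OH:3])[CH3:5].O=[C:2]=[O:9]`. The steps of one class all share one pattern of changing bonds between the same elements; in this step a carbon-carbon bond forms, a hydrogen-oxygen bond forms, a carbon-carbon bond breaks, a hydrogen-oxygen bond breaks, a carbon-oxygen single bond becomes a double bond and a carbon-oxygen double bond becomes a single bond; the members are steps that start from two molecules, taken from a public data set and computed anew. In the steps of one class the same bonds change and the same ones share an atom; the members have at most 10 non-hydrogen atoms. In one molecule the reacting atoms are the carboxyl carbon C7 and its carbonyl oxygen O3, which bears no hydrogen. C7 has three neighbours as drawn: O3, a hydroxyl oxygen and a methyl carbon. In the other molecule four atoms react: the carboxyl carbon C2, its methyl carbon C5, its hydroxyl oxygen O9 and the hydrogen H9 on O9. This molecule gives two atoms to its partner, C5 and H9. C2-C5 breaks and C5-C7 forms, a new carbon-carbon bond at the carbonyl carbon C7. O9-H9 breaks and H9-O3 forms, a new bond at the carbonyl oxygen O3. C7-O3 drops to a single bond, and C2-O9 rises to a double bond. At the saddle point the reacting atoms form a ring of six atoms. The new bonds leave C7 with two methyl groups and two hydroxyl groups, in a diol, and C2 with two double-bonded oxygens, in carbon dioxide. Both barriers count from the separated molecules, at B3LYP-D3(BJ)/def2-SVP, with geometries and harmonic frequencies of that level, as ideal gases at 298.15 K and 1 atm each; in this class two molecules meet at the saddle point. To reach a free energy of activation the electronic barrier is corrected for zero-point energy, for thermal enthalpy and, through minus the temperature times its change, for entropy. This step's barrier is 60.4 kcal/mol in electronic energy and 73.1 kcal/mol in free energy: a correction of +12.7 kcal/mol. At the saddle point the two partners travel and tumble as one body; the free motion that is lost shows in the entropy term, +13.9 kcal/mol by itself. 109 of this class's steps give a median correction of +10.8 kcal/mol; their middle four fifths span +9.4 kcal/mol to +12.7 kcal/mol; the step told here lies at the upper end of that range. On a further step of the class add 10.8 kcal/mol to the electronic barrier and keep a margin of 1.9 kcal/mol: that held in at least four of five counted steps. The rule's answer for this step is 71.2 kcal/mol, the calculated barrier 73.1 kcal/mol; they part by 1.9 kcal/mol: inside the margin. On the same geometries the more reliable ωB97M-V/def2-TZVP gives this step an electronic barrier of 67.9 kcal/mol.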